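Student: How close can someone get to the barrier and the bond lengths of this ring closure from the drawing alone?

Tutor: Begin with what the forecaster could see, and what it could not. It had the structures, the bonds that change, the level and the medium, and it saw no number of the calculation. Here is the step as drawn: `c1coc(/[CH:2]=[CH:9]/[CH:4]=[CH:7]/COC[CH:6]=[CH2:8])c1>>c1coc([C@@H:2]2[CH2:8][C@H:6]3COC[C@@H:7]3[CH:4]=[CH:9]2)c1`. The step drawn here, read from left to right, is an intramolecular Diels-Alder reaction.

Read the reactant along its chain. The furan ring hangs on C2, and the atoms C2, C9, C4 and C7 make up the diene. From C7 a tether of two methylene groups and an ether oxygen runs to C6, and C6 and C8 make up the terminal vinyl group. Two bonds form, C7-C6 and C2-C8. C7-C4, C9-C2 and C6-C8 each drop to a single bond, and C4-C9 rises to a double bond. The product carries a five-membered ring with the oxygen in it, fused to a six-membered carbocycle that bears the furan ring.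

Now follow the forecaster. It judged the vinyl group to be unactivated, so it reasoned that the barrier would rest mainly on the cost of bending the diene and folding the tether. It expected the trans ring fusion to add to that cost. The forecaster inferred its figure for the barrier from those costs. The forecaster reasoned that the short tether would hold the vinyl group close to C7, so it expected C7-C6 to be the more advanced forming bond. It expected the furan ring to spread any partial charge or radical character at C2, and it thought that C2-C8 would trail. The forecaster concluded that these two lengths would place the transition state in the central region of the path.

Now take the saddle point itself, starting at the tether end. The optimised structure has C7-C6 measuring 2.10 Å at the transition state. The forecast of 2.15 Å for C7-C6 is 0.05 Å longer than the calculated value and counts as a hit. At the furan end of the diene, the calculation has C2-C8 measuring 2.34 Å. The forecast of 2.40 Å for C2-C8 is 0.06 Å longer than the calculated value and counts as a hit. For scale, the same two bonds come to C7-C6 measuring 1.53 Å at the product end of the path and C2-C8 measuring 1.56 Å.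

Distances aside, there is a second measure of the saddle point. By bond order is meant the Wiberg bond order in the IAO basis, by charge the IAO charge, at B3LYP-D3(BJ)/def2-SVP. In these terms the structure carries a C7-C6 bond order of 0.40 at the transition state and a C2-C8 bond order of 0.33. Along the old diene, the calculation has a C4-C9 bond order of 1.44, a C7-C4 bond order of 1.40 and a C9-C2 bond order of 1.41. In the vinyl group, the structure shows a C6-C8 bond order of 1.48. C7-C6 has covered 41% of the way to its product bond order, and C2-C8 has covered 34% of the way to its product bond order. On average the two forming bonds stand at 37% of their change in bond order. The blind forecast that the transition state would be central does not hold: the saddle point is early. As for the route between the two ends, the path has a single stage.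

That leaves the energy of the step. Energies are given in electronic energy with zero-point energy at ωB97M-V/def2-TZVP//B3LYP-D3(BJ)/def2-SVP in the gas phase, unless something else is named, and a barrier is counted from the minimum at the reactant end of the path. The step as a whole comes with a reaction energy of -34.4 kcal/mol in electronic energy with zero-point energy between the minima at the two ends of the path at ωB97M-V/def2-TZVP//B3LYP-D3(BJ)/def2-SVP in the gas phase.

What do the continuum models do to the climb? Going from the gas phase to the SMD (solvation model based on density) continuum model of toluene at B3LYP-D3(BJ)/def2-SVP, in electronic energy, moves the barrier, counted from the reactant at its lowest located minimum, by 0.5 kcal/mol, which counts as about the same. Going from the gas phase to the SMD (solvation model based on density) continuum model of acetonitrile at B3LYP-D3(BJ)/def2-SVP, in electronic energy, moves the barrier, counted from the reactant at its lowest located minimum, by 0.5 kcal/mol, which counts as about the same.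

Now the climb itself. With the saddle point and the minima on both sides kept as optimised at B3LYP-D3(BJ)/def2-SVP, the barrier in electronic energy with zero-point energy above the minimum at the reactant end of the path in the gas phase comes to 18.2 kcal/mol at B3LYP-D3(BJ)/def2-SVP, 16.2 kcal/mol at PBE0-D3(BJ)/def2-TZVP, 20.9 kcal/mol at ωB97X-D/def2-SVP, 23.0 kcal/mol at ωB97X-D/def2-TZVP and 21.7 kcal/mol at ωB97M-V/def2-TZVP. The blind forecast of 26.0 kcal/mol for the barrier in electronic energy with zero-point energy above the minimum at the reactant end of the path at ωB97M-V/def2-TZVP//B3LYP-D3(BJ)/def2-SVP in the gas phase lies 4.3 kcal/mol over the calculated value.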